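Question: follow the reaction `C1C[N+:6]([O-:8])=[CH:3]C1.C[C:2]#[C:5]C1CCC1>>C[C:2]1=[C:5](C2CCC2)[O:8][N:6]2CCC[C@H:3]21` along its path, from the reactant end to the product end, and say where its transition state lies and how high its barrier is.

Answer: the ring of atoms in which the bonds change has five members: C3, N6, O8, C5 and C2. The step drawn here, read from left to right, is a 1,3-dipolar cycloaddition of a nitrone to an alkyne. On the left stand two molecules. The nitrone `[O-:8][N+:6]1=[CH:3]CCC1` is a five-membered ring of one nitrogen and four carbon atoms. Its N6 carries a formal positive charge and is double-bonded to C3, and O8 sits on N6 by a single bond and carries a formal negative charge. In the alkyne `C[C:2]#[C:5]C1CCC1`, C2 and C5 are joined by a triple bond; C2 bears a methyl group and C5 bears a cyclobutyl group.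

On the right, two bonds form: C3-C2 and O8-C5. O8 and C3 are the outer atoms of the chain O8, N6, C3, so the alkyne bridges that chain. O8 goes to the carbon bearing the cyclobutyl group, and C3 goes to the carbon bearing the methyl group. A second five-membered ring closes, made of C2, C5, O8, N6 and C3, and it shares C3 and N6 with the old ring. C3-N6 drops to a single bond. C2-C5 is drawn triple on the left and double on the right. O8-N6 is drawn single on both sides. The product carries no formal charges, and C3 is drawn as a stereocentre.

The setting, unless another is named: electronic energy, B3LYP-D3(BJ)/def2-SVP, the gas phase, with a barrier measured from the complex of the two partners. Bond orders are Wiberg bond orders in the IAO basis and charges are IAO charges.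

The pairs to look at are C3 with C2 and O8 with C5: the point at 1% of the stretch of the path in which the bonds change has an electronic energy at B3LYP-D3(BJ)/def2-SVP in the gas phase of 9.8 kcal/mol above the complex of the two partners, with 2.69 Å for C3-C2 (bond order 0.05), 2.53 Å for O8-C5 (0.06).

Where does the transition state lie? The transition state lies at 41% of the stretch of the path in which the bonds change.

How high is the barrier? The calculation gives a barrier of 19.1 kcal/mol in electronic energy above the complex of the two partners at B3LYP-D3(BJ)/def2-SVP in the gas phase, alongside a barrier of 22.0 kcal/mol in electronic energy above the complex of the two partners at ωB97M-V/def2-TZVP//B3LYP-D3(BJ)/def2-SVP in the gas phase.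

How far have the bond changes come at the transition state? Judged by how far the bond changes have come at the transition state, 32% on average (under 40% early, over 60% late), the transition state is early; the per cent of the stretch says where it lies on the way, which is another measure.

Along the path the bonds change in one stage.

Each new bond has a midpoint on the way. C3-C2 is half changed at 50% of the stretch of the path in which the bonds change. O8-C5 is half changed at 58% of that stretch.

The pairs C3 with C2 and O8 with C5 are the ones to read once again: the point at 74% of the stretch of the path in which the bonds change has an electronic energy at B3LYP-D3(BJ)/def2-SVP in the gas phase of 0.0 kcal/mol above the complex of the two partners, with 1.74 Å for C3-C2 (bond order 0.82), 1.77 Å for O8-C5 (0.71).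

The point at 74% of that stretch is not the path's end: its energy stands 37.2 kcal/mol above the minimum at the product end of the path.

The step has a -37.2 kcal/mol reaction energy in electronic energy between the minima at the two ends of the path at B3LYP-D3(BJ)/def2-SVP in the gas phase.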